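Student: when people quote "the barrier" of this step, which number do they mean, and how high is it?

Tutor: Start with the groups on the reacting atoms in the step as drawn, `COC(=O)c1ccc([C:8]2=[CH:2][C:6](=O)[C@@H:7]2C)cc1>>COC(=O)c1ccc(/[C:8]([CH:2]=[C:6]=O)=[CH:7]\C)cc1`. On the left, C7 carries a methyl group and a hydrogen, C8 carries a benzene ring with an ester group in the para position, C6 carries the carbonyl oxygen, and C2 carries a hydrogen. The left-hand molecule holds a four-membered ring. Reading across to the right, C6-C7 breaks, C8-C7 rises to a double bond, C6-C2 rises to a double bond, and C2-C8 drops to a single bond.

The step drawn here, read from left to right, is an electrocyclic ring opening of a cyclobutenone to a vinylketene.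

From the structures alone, a forecaster would weigh two questions. The forecaster reasoned that the climb would come from breaking a carbon-carbon single bond in a small ring. It expected the aryl group and the outward-turning methyl group to shave a little off that climb. The forecaster thought that the gain from opening the ring and the cost of making a ketene would largely cancel. It expected conjugation of the aryl group with the new double bond to lower the product. The forecaster concluded that the product should still lie above the reactant.

Now we need a convention. What follows is electronic energy at ωB97M-V/def2-TZVP on geometries from B3LYP-D3(BJ)/def2-SVP in the gas phase wherever nothing else is named, with each barrier counted from the reactant at its lowest located minimum. The calculation finds a barrier in electronic energy above the reactant at its lowest located minimum at ωB97M-V/def2-TZVP//B3LYP-D3(BJ)/def2-SVP in the gas phase that comes to 28.0 kcal/mol. On the height of the climb: the blind forecast of 30.0 kcal/mol for the barrier in electronic energy above the reactant at its lowest located minimum at ωB97M-V/def2-TZVP//B3LYP-D3(BJ)/def2-SVP in the gas phase lies 2.0 kcal/mol over the calculated value and counts as a hit.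

Let us walk from that bare figure through the kinds of energy. The first stop shows a barrier in electronic energy with zero-point energy above the reactant at its lowest located minimum at ωB97M-V/def2-TZVP//B3LYP-D3(BJ)/def2-SVP in the gas phase that comes to 26.2 kcal/mol. Next comes a barrier in enthalpy above the reactant at its lowest located minimum at ωB97M-V/def2-TZVP//B3LYP-D3(BJ)/def2-SVP in the gas phase that comes to 26.2 kcal/mol. After that stands a barrier in free energy (harmonic, 1 atm) above the reactant at its lowest located minimum at ωB97M-V/def2-TZVP//B3LYP-D3(BJ)/def2-SVP in the gas phase that comes to 26.2 kcal/mol. A different handling of the soft vibrations gives a barrier in free energy (low modes after Grimme, 1 atm) above the reactant at its lowest located minimum at ωB97M-V/def2-TZVP//B3LYP-D3(BJ)/def2-SVP in the gas phase that comes to 26.1 kcal/mol.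

The standard state of a free energy for dissolved species is the reference concentration at which each species is counted, given as a molarity and not as a gas pressure. On that reference the step shows a barrier in free energy (harmonic, 1 M) above the reactant at its lowest located minimum at ωB97M-V/def2-TZVP//B3LYP-D3(BJ)/def2-SVP in the gas phase that comes to 26.2 kcal/mol. Its partner with the soft vibrations handled the other way is a barrier in free energy (low modes after Grimme, 1 M) above the reactant at its lowest located minimum at ωB97M-V/def2-TZVP//B3LYP-D3(BJ)/def2-SVP in the gas phase that comes to 26.1 kcal/mol.

Now keep the geometries and change the method. On the geometries optimised at B3LYP-D3(BJ)/def2-SVP, the saddle point's and those of the minima on both sides, the barrier in electronic energy above the reactant at its lowest located minimum in the gas phase comes to 25.1 kcal/mol at B3LYP-D3(BJ)/def2-SVP, 23.9 kcal/mol at B3LYP-D3(BJ)/def2-TZVP, 26.4 kcal/mol at PBE0-D3(BJ)/def2-TZVP and 28.0 kcal/mol at ωB97M-V/def2-TZVP. Taken one at a time, in electronic energy in the gas phase, the change from B3LYP-D3(BJ)/def2-SVP to B3LYP-D3(BJ)/def2-TZVP//B3LYP-D3(BJ)/def2-SVP lowers the barrier, counted from the reactant at its lowest located minimum, by 1.2 kcal/mol. Likewise, in electronic energy in the gas phase, the change from B3LYP-D3(BJ)/def2-SVP to PBE0-D3(BJ)/def2-TZVP//B3LYP-D3(BJ)/def2-SVP raises the barrier, counted from the reactant at its lowest located minimum, by 1.3 kcal/mol.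

Where does the step lead? The path ends with a 1.9 kcal/mol reaction energy in electronic energy between the minima at the two ends of the path at B3LYP-D3(BJ)/def2-SVP in the gas phase. It also carries a 2.7 kcal/mol reaction energy in electronic energy between the minima at the two ends of the path at ωB97M-V/def2-TZVP//B3LYP-D3(BJ)/def2-SVP in the gas phase. The step has a 1.5 kcal/mol reaction energy in electronic energy between the separate, relaxed molecules of the two sides at ωB97M-V/def2-TZVP//B3LYP-D3(BJ)/def2-SVP in the gas phase. The blind forecast of 4.0 kcal/mol for the reaction energy in electronic energy between the separate, relaxed molecules of the two sides at ωB97M-V/def2-TZVP//B3LYP-D3(BJ)/def2-SVP in the gas phase lies 2.5 kcal/mol over the calculated value.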